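Student: In this hydrogen shift, which carbon of the chain between the amine nitrogen and the terminal imine nitrogen is most negative at the transition state of the three places?

Tutor: Here is the reaction as drawn: `C=C(O)[NH:9][CH:5]=[C:7]=N>>[H]/N=[CH:7]/[CH:5]=[N:9]/C(=C)O`. The reactant is an enol-bearing secondary amine whose nitrogen is tied to a cumulated carbon-carbon-nitrogen chain; the product is a chain of two imine groups joined by a single bond. The hydrogen on the amine nitrogen crosses a ring of four reacting atoms: N9-H9 breaks and C7-H9 forms.

Reactant end of the path, transition state, product end: in that order, the named atoms' IAO charges, at B3LYP-D3(BJ)/def2-SVP, in e: H9 0.27, 0.21, 0.11; N9 -0.29, -0.18, -0.27; C5 -0.17, 0.09, 0.02; C7 0.13, -0.24, 0.04.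

C7 is the central carbon of the cumulated unit, placed between the carbon that bears hydrogen and the terminal nitrogen, and C7 is more negative at the transition state than at either end of the path: by 0.37 e than at the reactant end, by 0.28 e than at the product end. Its neighbour C5 is the carbon bonded to the amine nitrogen, and on the way to the transition state C5 has become more positive by 0.26 e: the largest such shift among the named atoms.

Again reactant end, transition state, product end of the path: the Wiberg orders (IAO basis, at B3LYP-D3(BJ)/def2-SVP) of the bonds that change: C7-H9 0.00, 0.33, 0.92; N9-H9 0.90, 0.53, 0.00; C5-N9 1.06, 1.65, 1.76; C5-C7 1.73, 1.06, 1.07.

For the two bonds to the migrating hydrogen H9, none of the bonds that form or break is clearly ahead at the transition state: each has gone through 36% to 41% of its change in bond order. A synchronicity of 1 would mean that the bonds that form or break (C7-H9 and N9-H9) have all gone through the same share of their change in bond order at the transition state; it is 0.93, and the bonds that only change their order are not counted in it.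

Added up over the changing bonds that end at one atom, the Wiberg orders at the reactant end of the path, at the transition state and at the product end come to: C7 (C7-H9 and C5-C7): 1.73, 1.39, 1.99, lowest at the transition state; C5 (C5-N9 and C5-C7): 2.79, 2.71, 2.83, at the transition state neither lowest nor highest by as much as 0.10. Of every 100 named atoms, in the steps computed for this set as this one was, that have two or more changing bonds and are more negative at the transition state than at either end of the path, the sum of these bonds' orders is lowest at the transition state, by 0.10 or more against both ends, in 95, neither lowest nor highest by that much in 5, and highest in 0; C7 is one of the 95 with the lowest sum at the transition state.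

For carrying H9 from the amine nitrogen across to the cumulated carbon, the calculation gives a barrier of 53.5 kcal/mol in electronic energy above the minimum at the reactant end of the path at ωB97M-V/def2-TZVP//B3LYP-D3(BJ)/def2-SVP in the gas phase.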